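What the forecaster had in view was limited to the drawn structures, the bonds that change, the level, the medium and the question asked; every number of the calculation lay out of its sight. The step as drawn is `C[C@@H:4]([CH3:6])[Se@@:1](c1ccc([N+](=O)[O-])cc1)=[O:7]>>C[CH:4]=[CH2:6].O=[N+]([O-])c1ccc([Se:1][OH:7])cc1`. As drawn, from left to right, this step is a selenoxide syn elimination. On the left, C4 bears a methyl group, the second methyl carbon C6 and Se1, while Se1 also carries O7 and a benzene ring with a nitro group para to selenium. The right side consists of `[CH2:6]=[CH:4]C` and `O=[N+]([O-])c1ccc([Se:1][OH:7])cc1`. Reading across the arrow, H6-O7 forms, H6-C6 breaks, C4-Se1 breaks, Se1-O7 drops to a single bond, and C6-C4 rises to a double bond. The drawing leaves open how high the barrier stands and how long these bonds are at the transition state.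

The forecaster reasoned that the para nitro group would withdraw electron density from selenium. It reasoned that selenium would then be a better leaving group and that O7 would be somewhat less basic. The forecaster argued that the methyl group on C4 should stabilise the developing double bond and the partial positive character at C4. The forecaster expected the elimination to be intrinsically facile and guessed a single figure for the barrier. The forecaster pictured H6 roughly midway between C6 and O7 at the transition state, and it guessed a distance for H6-O7 from that picture. It reasoned that C4-Se1 would be stretched yet stay near its starting length since that bond would already be long at the outset. The forecaster assumed a moderately exergonic step with a good leaving fragment. It concluded that the transition state should lie central along the path.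

The calculation can now be taken up, beginning with the form of the path. The path has a single stage. The transition state on that path has a single imaginary frequency of 865i cm-1. For the energies that come next, unless something else is named, an energy here is a free energy (harmonic, 1 M) at ωB97M-V/def2-TZVP on geometries from B3LYP-D3(BJ)/def2-SVP in the gas phase, and a barrier is counted from the reactant at its lowest located minimum. The overall balance of the step is a -9.3 kcal/mol reaction energy in free energy (harmonic, 1 M) between the separate, relaxed molecules of the two sides at ωB97M-V/def2-TZVP//B3LYP-D3(BJ)/def2-SVP in the gas phase. The climb from the reactant is a barrier in free energy (harmonic, 1 M) above the reactant at its lowest located minimum at ωB97M-V/def2-TZVP//B3LYP-D3(BJ)/def2-SVP in the gas phase that comes to 21.9 kcal/mol. The blind forecast of 22.0 kcal/mol for the barrier in free energy (harmonic, 1 M) above the reactant at its lowest located minimum at ωB97M-V/def2-TZVP//B3LYP-D3(BJ)/def2-SVP in the gas phase came out 0.1 kcal/mol too high, which counts as a hit.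

Next come the distances around the hydrogen in transit. The calculation places H6 on C6 at the outset, with an H6-C6 distance of 1.10 Å at the reactant end of the path, and the transition state has an H6-C6 distance of 1.28 Å at the transition state. On the oxygen side, the product end of the path has an H6-O7 distance of 0.98 Å at the product end of the path, and the transition state has an H6-O7 distance of 1.35 Å at the transition state. The forecast of 1.30 Å for H6-O7 came out 0.05 Å too short, which counts as a hit. The carbon-selenium bond is the remaining question of length. The optimised structures have a C4-Se1 distance of 2.03 Å at the reactant end of the path, and the transition state has a C4-Se1 distance of 2.56 Å at the transition state. The forecast of 2.32 Å for C4-Se1 came out 0.24 Å too short. The four atoms H6, C6, C4 and Se1 define an angle H6-C6-C4-Se1 of -5° at the transition state.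

The motion across the barrier can be read from the imaginary mode. H6-O7 makes up 57% of the stretching of the three forming and breaking bonds in the imaginary mode, and H6-C6 makes up 42% of the stretching of the three forming and breaking bonds in the imaginary mode. C4-Se1 makes up 1% of the stretching of the three forming and breaking bonds in the imaginary mode.

For the electronic side of the same structure, the charges are IAO charges and the bond orders are of Wiberg's kind, in the IAO basis, at B3LYP-D3(BJ)/def2-SVP. Around the transfer of H6 the computed structure has H6-O7 with a bond order of 0.35 at the transition state and H6-C6 with a bond order of 0.54. The carbon framework shows C4-Se1 with a bond order of 0.39 and C6-C4 with a bond order of 1.33. The bond order of C4-Se1 at the transition state, 0.39, is smaller than that of H6-C6, 0.54. Along the path H6-C6 and H6-O7 change together, and H6-C6 and H6-O7 are about equally far along at the transition state.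

The charges can be followed atom by atom. H6 carries a charge of 0.15 e on H6 at the reactant end of the path, beside a charge of 0.23 e on H6 at the transition state. O7 carries a charge of -0.87 e on O7 at the reactant end of the path, beside a charge of -0.72 e on O7 at the transition state. Se1 carries a charge of 1.07 e on Se1 at the reactant end of the path, beside a charge of 0.70 e on Se1 at the transition state.

There remains the position of the transition state along the path, which the changes in bond order address directly. H6-O7 has made 42% of its change in bond order, and H6-C6 has made 44% of its change in bond order. C4-Se1 has made 53% of its change in bond order. On average the three forming and breaking bonds stand at 46% of their change in bond order. The blind forecast that the transition state would be central holds: the transition state is central.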